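Begin with the bonds, and read them off this step.

`[RhH2+:1]<-1<-2(<-[OH]C)(<-[P:5](C(C)C)(CC[P:2]2(C(C)C)C(C)C)C(C)C)<-[CH2:6]=[CH:3]1C[C@H](n1nnc(c1)/C=C/C(NO)=O)/C=C/c1ccccc1>>[RhH+:1]<-1(<-[OH]C)(<-[P:2](CC[P:5]1(C(C)C)C(C)C)(C(C)C)C(C)C)[C@H:3](C[C@@H](/C=C/c1ccccc1)n1cc(/C=C/C(=O)NO)nn1)[CH3:6]`

C6-H1 forms, and Rh1-H1 and Rh1-C6 pass into an agostic contact. What happens here is a hydride shift from a cationic rhodium dihydride to the end carbon of a bound alkene. How do you read the drawing? An arrow marks a ligand atom that lends electrons to the metal, and neighbouring carbons with arrows are held side-on as one unit. What sits on the metal? The ligands on Rh1 at the start include bis(diisopropylphosphino)ethane and methanol. The complex holds a single positive charge overall, with no counterion. The source of both geometries and energies is a neural network potential named OrbMol v2. The alkene starts lined up with the bond from Rh1 to H1, so no turn is in the barrier.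

The forecaster had the structures, the kind of step and a remark on the starting form, and no number. It saw a cationic rhodium centre holding two strong hydride donors, an electron-rich chelating diphosphine with bulky isopropyl groups and a weakly held methanol, and it reasoned that H1 only had to slide onto C6 through a four-centred arrangement, with the positive charge making the alkene electrophilic enough to accept it. The crowded six-coordinate metal stood to gain relief as the side-on hold became a single bond to C3, which pointed to a low barrier. Against that, it weighed the secondary alkyl left on C3, crowded against the isopropyl groups and carrying a branched chain, and it let this push the barrier up a little. It also judged that the remaining hydride and the phosphine opposite the new alkyl would weaken the metal-carbon bond. A carbon-hydrogen bond was gained and the alkene pi bond lost, and the product was formally five-coordinate and unsaturated, yet the new methyl group could lean back as an agostic contact and recover part of that loss, which made the step modestly downhill in its view. It judged that the metal-hydrogen bond at the saddle point would be only slightly stretched, as the hydrogen stayed near the metal throughout the transfer.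

Now the calculation. OrbMol v2 approximates ωB97M-V/def2-TZVPD, and a small network taught at this level on like steps corrected the electronic energies. Zero-point energy is not part of the electronic energies, and a hydrogen moves in this step. Numbers mean gas-phase electronic energy, counted from the starting form. This step carries an activation barrier of 3.5 kcal/mol. The barrier rests on a single initial conformer. How did the forecast fare on that figure? The guess for the barrier, 8.0 kcal/mol, ended up 4.5 kcal/mol too high. And the overall change in energy? The second minimum sits 1.5 kcal/mol below the first. That leaves 5.0 kcal/mol for the reverse step. The guess for the end minus the start, -4.0 kcal/mol, was 2.5 kcal/mol too low.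

What happens to the hydrogen on its way? At the outset Rh1-H1 is 1.57 Å, at the top 1.62 Å, at the finish 1.84 Å. The guess of 1.68 Å for Rh1-H1 at the saddle proved 0.06 Å too long. Rh1-C6 is 2.27 Å at the outset, 2.25 Å at the top and 2.32 Å at the finish. C6-H1 is 1.19 Å at the finish. No length is given for C6-H1 at the saddle point, where the method is less sure. It is not drawn, but at the end H1 and C6 are still held by Rh1, an agostic contact. At the top Rh1-C3 is 2.16 Å, at the finish 2.07 Å. C3-C6 runs from 1.38 Å through 1.42 Å at the top to 1.49 Å. At the top Rh1-P2 is 2.34 Å; it is 2.39 Å at the outset and 2.25 Å at the finish. Rh1-P5 is 2.28 Å at the outset, 2.32 Å at the top and 2.37 Å at the finish.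

What lies outside this account? Forms with the ligands rearranged were not computed. Only this one step of the cycle was computed.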